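`CO[c:9]1[cH:2][cH:4]c(=O)o[cH:7]1.CS[C:3]#[C:8]C>>CO[C:9]1=[CH:2][C@H:4]2C(=O)O[C@@H:7]1[C:8](C)=[C:3]2SC`

`CO[c:9]1[cH:2][cH:4]c(=O)o[cH:7]1.CO[C:3]#[C:8]C>>CO[C:9]1=[CH:2][C@@H:4]2C(=O)O[C@H:7]1[C:8](C)=[C:3]2OC`

The two reactions shown share their class: either one, taken from left to right as drawn, is a Diels-Alder reaction of a 2-pyrone with an alkyne.

The methylthio member and the methoxy member start from the same pyrone: a six-membered ring of C4, C2, C9, C7, the ring oxygen and the carbonyl carbon, with a methoxy group on C9. Beside it, on the left-hand side of each member, stands an alkyne with the triple bond C3-C8 and a methyl group on C8. The right-hand side of each member holds one bicyclic product, in which three two-atom bridges join C4 and C7: C2 and C9, the carbonyl carbon and the ring oxygen, and C3 and C8. This product has two bonds that the left-hand side lacks, C4-C3 and C7-C8. C3-C8 is drawn triple on the left-hand side and double on the right-hand side. The double bonds C4-C2 and C9-C7 of the pyrone are gone, each now drawn single, and C2-C9, drawn single in the pyrone, is double in the product. The one group that is changed is the methylthio group of the methylthio member, which is the methoxy group of the methoxy member. On both sides of each reaction it sits directly on C3, an atom whose bonds change.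

Either member's reaction energy is a difference between the separate, relaxed molecules of the two sides: right-hand side less left-hand side; two reaction energies within 1.0 kcal/mol of each other are too close to call; otherwise the more negative one is named as the lower; structures are not part of the comparison: reactants and products are those optimised at B3LYP-D3(BJ)/def2-SVP for both levels; neither the kind of energy nor the medium changes: each number is an electronic reaction energy in the gas phase. The reaction energies at B3LYP-D3(BJ)/def2-SVP are -42.8 kcal/mol (the methylthio member) and -48.4 kcal/mol (the methoxy member); the methoxy member's reaction energy is the lower of the two, by 5.6 kcal/mol. At B3LYP-D3(BJ)/def2-TZVP the methylthio member shows a reaction energy of -35.8 kcal/mol, the methoxy member one of -41.8 kcal/mol: a difference of 6.0 kcal/mol, and the methoxy member lies lower. The difference, the methoxy member's reaction energy less the methylthio member's, is itself a reaction energy: that of a formal exchange, the methoxy member's reaction run forwards and the methylthio member's run backwards. The step from B3LYP-D3(BJ)/def2-SVP to B3LYP-D3(BJ)/def2-TZVP changes the reaction energy of the methylthio member by +7.0 kcal/mol and that of the methoxy member by +6.6 kcal/mol; the difference reads -5.6 kcal/mol at B3LYP-D3(BJ)/def2-SVP and -6.0 kcal/mol at B3LYP-D3(BJ)/def2-TZVP and so changes by 0.4 kcal/mol. In this class, where 550 pairs of 320 reactions are counted, one reaction energy shifts by 7.0 kcal/mol and a pair's difference by 0.6 kcal/mol (median sizes); in eight pairs out of ten the difference changes by 1.0 kcal/mol at most; for the 430 pairs that can be ranked at B3LYP-D3(BJ)/def2-SVP, the ranking at B3LYP-D3(BJ)/def2-TZVP is the same in 391, reversed in none and too close to call in 39; this pair is one of the pairs counted for the class. For one more pair from the class, estimate the difference at B3LYP-D3(BJ)/def2-TZVP by the one at B3LYP-D3(BJ)/def2-SVP; eight times out of ten the two lie within 1.0 kcal/mol; the ranking is kept in 391 of 430 ranked pairs; single reaction energies are shifted at least twice as much, 7.0 kcal/mol against 0.6 kcal/mol in the median; the accuracy of either level is not what these counts test. In this pair the difference changes by 0.4 kcal/mol, within the rule's 1.0 kcal/mol; the methoxy member stays the lower member, at B3LYP-D3(BJ)/def2-SVP and at B3LYP-D3(BJ)/def2-TZVP.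

How often such an estimate holds was counted on some computed cases of the class; for further cases it may hold less often.

With the geometries unchanged, a better level, ωB97M-V/def2-TZVP, gives reaction energies of -45.1 kcal/mol for the methylthio member and -51.7 kcal/mol for the methoxy member.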